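`CN[C@@H:2](C)[C:3]#[N:6]`

The reacting carbon C2 carries four groups as drawn: a hydrogen, a methyl group, a methylamino group joined through its nitrogen, and the cyano group, whose carbon is C3 and whose nitrogen is N6. The step is drawn as `CN[C@@H:2](C)[C:3]#[N:6]>>CN[C@@H:2](C)[N+:6]#[C-:3]`. The steps of one class all share one pattern of changing bonds between the same elements; in this step a carbon-nitrogen bond forms and a carbon-carbon bond breaks; the members are steps that start from one molecule, taken from two public data sets and computed anew. Of a structure only the changing bonds, and which of them have an atom in common, decide on membership; 10 non-hydrogen atoms is the largest member's size. The reactant is an open-chain molecule with one stereocentre, C2, and it holds no ring. The amine nitrogen on C2 bears a hydrogen and a methyl group. C3 stands between C2 and N6, and N6 is the terminal atom, joined to C3 by a triple bond and carrying no formal charge. Both changing bonds have C2 in common, and their other ends are the two atoms of the cyano group. C2-C3 breaks and C2-N6 forms, with no atom entering or leaving, and reactant and product are isomers. In the product, N6 is the atom attached to C2; it has C2 and C3 as its two neighbours and bears a positive formal charge. C3 is now the terminal atom, with N6 as its one neighbour and a negative formal charge. On geometries from B3LYP-D3(BJ)/def2-SVP throughout: electronic energies in the gas phase, with barriers from the minimum at the reactant end of the path. From B3LYP-D3(BJ)/def2-SVP to ωB97M-V/def2-TZVP this step's barrier goes from 45.0 kcal/mol to 43.6 kcal/mol: by -1.4 kcal/mol. Over 297 steps of the class, computed alike, that change has a median of -1.9 kcal/mol; its middle eight tenths run from -5.2 kcal/mol to +5.7 kcal/mol: this step lies inside that span. The class's median move, -1.9 kcal/mol, is smaller than the allowance, so it is the allowance that counts; for a next step computed alike expect the barrier at ωB97M-V/def2-TZVP within 7.6 kcal/mol of its barrier at B3LYP-D3(BJ)/def2-SVP plus the class's median: of the steps counted, eight of ten or more bear that out. With nothing added this step's barriers at B3LYP-D3(BJ)/def2-SVP and at ωB97M-V/def2-TZVP lie 1.4 kcal/mol apart; the class's median added gives a sum of 43.1 kcal/mol, 0.5 kcal/mol away: within the allowance. The 297 steps counted include this step.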